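In `COC(OC)[C:1]#[CH:4].C[S:8][OH:2]>>COC(OC)[C:1](=[CH2:4])[S@@:8](C)=[O:2]`, the bonds to be made are C4-H2 and C1-S8, and the bond to be broken is O2-H2. The step drawn here, read from left to right, is a syn addition of a sulfenic acid to an alkyne over five centres, giving the vinyl sulfoxide. The left side holds two molecules. One is a terminal alkyne, `[CH:4]#[C:1]C(OC)OC`, with a triple bond between C1 and C4; C4 is the terminal carbon and carries one hydrogen, and C1 carries a dimethoxymethyl group, the carbon of an acetal. The other is methanesulfenic acid, `C[S:8][OH:2]`, where H2 is bonded to O2 and O2 is bonded to S8, the sulfur that bears a methyl group. The right side holds one molecule, the vinyl sulfoxide `[CH2:4]=[C:1](C(OC)OC)[S@@:8](C)=[O:2]`. The new C1-S8 bond puts sulfur on the internal alkyne carbon, the one bearing the dimethoxymethyl group. The new C4-H2 bond puts the hydrogen from O2 on the terminal carbon, and C4 is a methylene end with two hydrogens, drawn alike. C4-C1, triple in the alkyne, is drawn double in the product. The sulfur-oxygen link, drawn single in the acid, is drawn double in the sulfoxide, where O2 carries no hydrogen. S8 is a stereocentre in the product, drawn with one defined configuration, and it is the only stereocentre in that molecule. In this class two molecules become one; a single level serves throughout, B3LYP-D3(BJ)/def2-SVP in the gas phase, for geometries and harmonic frequencies too; both reaction energies are differences between the separate, relaxed molecules of the two sides, product side less reactant side; each species counts as an ideal gas at 1 atm, 298.15 K. In electronic energy the reaction energy is -31.5 kcal/mol, in free energy -15.8 kcal/mol: this step's correction comes to +15.7 kcal/mol. By itself the entropy term is +13.6 kcal/mol: of two molecules' translation and rotation only one molecule's is left in the product; the remaining +2.1 kcal/mol of the correction comes from zero-point energy and thermal enthalpy. Over 22,021 computed steps of every class in which two molecules become one (up to 28 non-hydrogen atoms), around a median of +18.1 kcal/mol, four in five of the corrections lie from +16.1 kcal/mol to +19.7 kcal/mol; where no class is known, add 18.1 kcal/mol to the electronic reaction energy and keep a margin of 2.0 kcal/mol. That count is mostly of cycloadditions, though, and a whole class of any kind can lie outside its margin, often at about 15 kcal/mol. Among 289 counted steps of this class the median correction is +15.2 kcal/mol; +14.0 kcal/mol to +16.5 kcal/mol holds four in five; the step told here stands inside that range. With the class known, add 15.2 kcal/mol to a further step's electronic reaction energy to get the one in free energy, with a margin of 1.3 kcal/mol (how far that range reaches from its median); both margins are on the correction between the two kinds of energy, neither on the level's own error. This step by the coarser rule: -13.4 kcal/mol, against -15.8 kcal/mol from the calculation, a gap of 2.4 kcal/mol, outside that rule's margin of 2.0 kcal/mol. The class's rule on this step: -31.5 kcal/mol plus 15.2 kcal/mol gives -16.3 kcal/mol, 0.5 kcal/mol from the computed -15.8 kcal/mol, inside the class's margin of 1.3 kcal/mol; the nearer estimate is the class's.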